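The propanoyl member: `CCC(=O)c1ccccc1[C:10]1=[CH:1][C:9](=[O:6])[C:3](=[O:7])[O:8]1>>CCC(=O)c1ccccc1[C:10]([CH:1]=[C:9]=[O:6])=[O:8].[C-:3]#[O+:7]`

The 1,3-dioxolan-2-yl member: `c1ccc([C:10]2=[CH:1][C:9](=[O:6])[C:3](=[O:7])[O:8]2)c(C2OCCO2)c1>>c1ccc([C:10]([CH:1]=[C:9]=[O:6])=[O:8])c(C2OCCO2)c1.[C-:3]#[O+:7]`

Taken from left to right as drawn, each of the two reactions is a loss of carbon monoxide from a furan-2,3-dione to an alpha-oxoketene.

Same in both members: each left-hand side is a single molecule, a five-membered furan-2,3-dione ring with a benzene ring attached. In the furan-2,3-dione ring, O8 links C10 to C3, C3 bears O7, C9 bears O6, and C1 joins C9 to C10. The benzene ring is bonded to C10. Each right-hand side is two separate molecules: an open-chain alpha-oxoketene and carbon monoxide, which is C3 with O7. In the alpha-oxoketene, C10 bears O8 and the benzene ring, and the chain runs from C10 through C1 and C9 to O6.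

Two bonds break, O8-C3 and C3-C9, and the ring opens. C1-C10 drops to a single bond. O8-C10 rises to a double bond, and so does C9-C1. C3-O7, double on the left-hand side, is drawn triple on the right-hand side. No pair of atoms is bonded on the right-hand side that was unbonded on the left-hand side.

The one changed group stands on the benzene ring, ortho to the ring carbon bonded to C10, on both sides of each reaction. The propanoyl member has a propanoyl group there, attached through its carbonyl carbon. The 1,3-dioxolan-2-yl member has a 1,3-dioxolan-2-yl group there, attached through the carbon between its two oxygens. Two benzene carbons separate that attaching carbon from C10. The group stands on no labelled atom and next to none.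

Lower means more negative or less positive, and a lower member is named only where the two differ by more than 1.0 kcal/mol; right-hand side less left-hand side, taken between the separate, relaxed molecules of the two sides: that is either member's reaction energy; the level B3LYP-D3(BJ)/def2-SVP and electronic energy are common to the four reaction energies; the four numbers rest on the structures optimised in the gas phase.

The reaction energies in the gas phase are 22.0 kcal/mol (the propanoyl member) and 22.1 kcal/mol (the 1,3-dioxolan-2-yl member): too close to call, the difference being 0.1 kcal/mol.

In a conductor-like polarizable continuum model of acetonitrile, 23.0 kcal/mol is computed as the reaction energy of the propanoyl member, 24.1 kcal/mol as that of the 1,3-dioxolan-2-yl member: the propanoyl member is lower in reaction energy by 1.1 kcal/mol.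

Run the 1,3-dioxolan-2-yl member's reaction forwards and the propanoyl member's backwards, on paper: the energy of that exchange is the 1,3-dioxolan-2-yl member's reaction energy less the propanoyl member's.

The shifts from the gas phase to the conductor-like model of acetonitrile are +1.0 kcal/mol (the propanoyl member) and +2.0 kcal/mol (the 1,3-dioxolan-2-yl member); the difference between the two changes by 1.0 kcal/mol, from +0.1 kcal/mol to +1.1 kcal/mol.

For this class the count runs over 341 pairs, which draw on 235 reactions: 0.4 kcal/mol is the median size of a difference's change, 1.7 kcal/mol that of a reaction energy's shift; in eight pairs out of ten the change is 1.0 kcal/mol or less; for the 196 pairs that can be ranked in the gas phase, the ranking in the conductor-like model of acetonitrile is the same in 185, reversed in 1 and too close to call in 10; this pair is one of the pairs counted for the class.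

Given a further pair from this class, take the difference in the conductor-like model of acetonitrile to be its value in the gas phase: within 1.0 kcal/mol of that value eight times out of ten; the lower member stays the lower in 185 of 196 pairs that can be ranked; one reaction energy alone shifts by 1.7 kcal/mol in the median, at least double the 0.4 kcal/mol of a difference; whether the continuum model is right in itself, these counts do not say.

Carried over unchanged, this pair's difference would be off by 1.0 kcal/mol, within the 1.0 kcal/mol allowed; the call is too close in the gas phase; in the conductor-like model of acetonitrile the lower reaction energy belongs to the propanoyl member.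

How often such an estimate holds was counted on some computed cases of the class; for further cases it may hold less often.

On the same geometries the more reliable ωB97M-V/def2-TZVP gives gas-phase reaction energies of +13.7 kcal/mol for the propanoyl member and +14.4 kcal/mol for the 1,3-dioxolan-2-yl member.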